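Looking at `C[C@H:8]1[CH:4]=[C:1](c2ccccc2)[CH2:3][N:5]=[N:6]1>>C/[CH:8]=[CH:4]/[C:1](c1ccccc1)=[CH2:3].[N:5]#[N:6]`, the forecaster thought that the ring would throw out dinitrogen in a single move. The step drawn here, read from left to right, is a retro-Diels-Alder loss of dinitrogen from a 3,6-dihydropyridazine to a diene. The ring has six atoms: C8, C4, C1, C3, N5 and N6. C8 carries a methyl group and a hydrogen, C1 carries the phenyl group, and C3 is a plain methylene. N5 and N6 are joined by a double bond, and so are C4 and C1. Two bonds break, C8-N6 and C3-N5. N5-N6 rises to a triple bond and leaves as dinitrogen. C8-C4 rises to a double bond, C1-C3 rises to a double bond, and C4-C1 drops to a single bond. That leaves a diene with the phenyl group on C1 and the methyl group still on C8, and the new C8-C4 double bond is drawn trans.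

The forecaster reasoned that dinitrogen and a conjugated diene would make the step strongly downhill. The forecaster concluded that the transition state should be early, with the two breaking bonds only partly stretched. The methyl group on C8 should help carry the character that develops at that carbon as C8-N6 stretches. The forecaster expected that help to favour more stretching in C8-N6. The phenyl group on C1 should reward the stretching of C3-N5 through conjugation with the new C1-C3 double bond, but the forecaster judged that benefit to be felt less directly at C3. So the forecaster expected both bonds to be clearly stretched at the transition state, with C8-N6 the longer of the two. Breaking two carbon-nitrogen bonds should be costly. The forecaster thought that this cost would be offset by the growing nitrogen-nitrogen triple bond and by the diene conjugation extended through the phenyl group. It reasoned that the gain from fragmentation would lower the free-energy barrier further.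

What does the top of the climb look like in the calculation? The optimised saddle point has a single imaginary frequency of 516i cm-1, and the path has a single stage. Take the bond beside the methyl group. The starting ring has a C8-N6 distance of 1.52 Å at the reactant end of the path. The saddle point has a C8-N6 distance of 1.89 Å at the transition state, and the forecast of 2.18 Å for C8-N6 came out 0.29 Å too long. Now the bond at the methylene end, where the starting ring has a C3-N5 distance of 1.50 Å at the reactant end of the path. The saddle point has a C3-N5 distance of 1.77 Å at the transition state, and the forecast of 2.05 Å for C3-N5 came out 0.28 Å too long. Side by side, C3-N5 at the transition state, 1.77 Å, is shorter than C8-N6, 1.89 Å.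

Lengths are one measure, and bonding is another. For the bonding, bond orders are Wiberg bond orders in the IAO basis and charges are IAO charges, at B3LYP-D3(BJ)/def2-SVP. On the two carbon-nitrogen bonds, the structure holds C8-N6 with a bond order of 0.53 at the transition state and C3-N5 with a bond order of 0.64. C8-N6 has covered 42% of the way to its product bond order, and C3-N5 has covered 34% of the way to its product bond order. C8-N6 makes up 50% of the stretching of the two breaking bonds in the imaginary mode, and C3-N5 makes up 50% of the stretching of the two breaking bonds in the imaginary mode. The step has a synchronicity of 0.88 at the transition state. Along the carbon chain of the diene to come, the same structure holds C8-C4 with a bond order of 1.30 at the transition state, C1-C3 with a bond order of 1.22 and C4-C1 with a bond order of 1.51. Between the two nitrogens stands N5-N6 with a bond order of 2.34. The two breaking bonds have made 38% of their change in bond order on average. As for the look of the saddle point, the blind forecast that the transition state would be early holds: this is an early transition state.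

That leaves the energy, and the question of how high the climb is. Energies are given in free energy (low modes after Grimme, 1 M) at M06-2X/def2-TZVP//B3LYP-D3(BJ)/def2-SVP in the gas phase, unless something else is named, and a barrier is counted from the reactant at its lowest located minimum. Between the ring and its two products, the calculation gives a -49.5 kcal/mol reaction energy in free energy (low modes after Grimme, 1 M) between the separate, relaxed molecules of the two sides at M06-2X/def2-TZVP//B3LYP-D3(BJ)/def2-SVP in the gas phase. On the way to the saddle point the ring has to pass a barrier in free energy (low modes after Grimme, 1 M) above the reactant at its lowest located minimum at M06-2X/def2-TZVP//B3LYP-D3(BJ)/def2-SVP in the gas phase that comes to 9.2 kcal/mol. The blind forecast of 29.0 kcal/mol for the barrier in free energy (low modes after Grimme, 1 M) above the reactant at its lowest located minimum at M06-2X/def2-TZVP//B3LYP-D3(BJ)/def2-SVP in the gas phase came out 19.8 kcal/mol too high.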